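`C[c:6]1[n:8][n:2](-c2ccoc2)[c:5](=O)[o:7]1`

Start with the drawing. The ring has five atoms: C6, N8, N2, C5 and O7. A methyl group sits on C6, a furyl group sits on N2, and C5 carries a carbonyl oxygen. The reaction as drawn is `C[c:6]1[n:8][n:2](-c2ccoc2)[c:5](=O)[o:7]1>>C[C:6]#[N+:8][N-:2]c1ccoc1.O=[C:5]=[O:7]`.

As drawn, from left to right, this step is a loss of carbon dioxide from a 1,3,4-oxadiazol-2(3H)-one to a nitrile imine.

Two bonds break, C6-O7 and N2-C5. C5 leaves with O7 and its carbonyl oxygen as carbon dioxide. C6, N8 and N2 remain as a chain, with a triple bond drawn between C6 and N8, a positive charge on N8 and a negative charge on N2.

What would that cost? The forecaster reasoned that the ring would give up some stabilization on opening. It expected the two ring bonds to stretch a long way before the new multiple bonds paid anything back. The methyl group should do little. The furyl group should spread the negative charge of the dipole and ease the transition state and the product a little. The forecaster judged that the new carbon-oxygen double bond would repay only part of the broken bonds. It argued that the nitrile imine would be an energetic, electron-deficient dipole, so the reaction should be clearly uphill in electronic energy. The forecaster concluded that the barrier would lie well above that reaction energy.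

Energies are given in electronic energy at ωB97M-V/def2-TZVP//B3LYP-D3(BJ)/def2-SVP in the gas phase, unless something else is named, and a barrier is counted from the reactant at its lowest located minimum.

The calculation puts the transition state at a barrier of 59.9 kcal/mol in electronic energy above the reactant at its lowest located minimum at ωB97M-V/def2-TZVP//B3LYP-D3(BJ)/def2-SVP in the gas phase.

The blind forecast of 39.0 kcal/mol for the barrier in electronic energy above the reactant at its lowest located minimum at ωB97M-V/def2-TZVP//B3LYP-D3(BJ)/def2-SVP in the gas phase came out 20.9 kcal/mol too low.

The first correction gives a barrier of 56.3 kcal/mol in electronic energy with zero-point energy above the reactant at its lowest located minimum at ωB97M-V/def2-TZVP//B3LYP-D3(BJ)/def2-SVP in the gas phase. The next one brings a barrier of 57.2 kcal/mol in enthalpy above the reactant at its lowest located minimum at ωB97M-V/def2-TZVP//B3LYP-D3(BJ)/def2-SVP in the gas phase.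

The activation term a chemist turns into a rate is the cost of reaching the transition state with heat and molecular motion counted in.

The harmonic treatment yields a barrier of 54.4 kcal/mol in free energy (harmonic, 1 atm) above the reactant at its lowest located minimum at ωB97M-V/def2-TZVP//B3LYP-D3(BJ)/def2-SVP in the gas phase. A separate handling of the low modes yields a barrier of 55.0 kcal/mol in free energy (low modes after Grimme, 1 atm) above the reactant at its lowest located minimum at ωB97M-V/def2-TZVP//B3LYP-D3(BJ)/def2-SVP in the gas phase. A change of standard state brings a barrier of 54.4 kcal/mol in free energy (harmonic, 1 M) above the reactant at its lowest located minimum at ωB97M-V/def2-TZVP//B3LYP-D3(BJ)/def2-SVP in the gas phase and a barrier of 55.0 kcal/mol in free energy (low modes after Grimme, 1 M) above the reactant at its lowest located minimum at ωB97M-V/def2-TZVP//B3LYP-D3(BJ)/def2-SVP in the gas phase.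

Now for where the step leads. The path ends with a reaction energy of 46.4 kcal/mol in electronic energy between the minima at the two ends of the path at ωB97M-V/def2-TZVP//B3LYP-D3(BJ)/def2-SVP in the gas phase. The geometry method gives a reaction energy of 39.5 kcal/mol in electronic energy between the minima at the two ends of the path at B3LYP-D3(BJ)/def2-SVP in the gas phase. The products show a reaction energy of 51.0 kcal/mol in electronic energy between the separate, relaxed molecules of the two sides at ωB97M-V/def2-TZVP//B3LYP-D3(BJ)/def2-SVP in the gas phase.

The blind forecast of 19.0 kcal/mol for the reaction energy in electronic energy between the separate, relaxed molecules of the two sides at ωB97M-V/def2-TZVP//B3LYP-D3(BJ)/def2-SVP in the gas phase came out 32.0 kcal/mol too low.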